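`Cl[C:7]#[N+:1][O-:6].CC(=O)OC[CH:9]=[C:5](C)C`

Five atoms carry the whole change here: C7, N1 and O6 of `Cl[C:7]#[N+:1][O-:6]`, and C9 and C5 of `CC(=O)OC[CH:9]=[C:5](C)C`. At the saddle point these reacting atoms form a ring of five. The chlorine sits on C7, and O6 holds the formal negative charge next to the positive N1. In the alkene, C9 bears one hydrogen and the methylene group that leads to the acetate, while C5 bears two methyl groups.

Reading the drawn structures forward, two bonds form. C7-C9 is a new bond from the chlorinated carbon to the alkene carbon next to the acetoxymethyl arm. O6-C5 is a new bond from the oxide oxygen to the dimethyl carbon. The triple bond C7-N1 is drawn as a double bond in the product, and C9-C5 drops to a single bond. What comes out is `CC(=O)OC[C@@H:9]1[C:7](Cl)=[N:1][O:6][C:5]1(C)C`, with C9 as its stereocentre.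

A chemist who meets a barrier for this step in a paper wants to know what the number depends on. The saddle point and the minima on both sides were optimised at B3LYP-D3(BJ)/def2-SVP, and each other level is a single point on those geometries. How high is the barrier at the geometry's own level? What does each other level do to it? As for the convention, what follows is electronic energy at B3LYP-D3(BJ)/def2-SVP in the gas phase wherever nothing else is named, with each barrier counted from the separated molecules.

The shifts come ahead of the barriers, starting with the same functional in another basis set: set against B3LYP-D3(BJ)/def2-SVP, B3LYP-D3(BJ)/6-31G(d)//B3LYP-D3(BJ)/def2-SVP lowers the barrier, counted from the separated molecules, by 1.3 kcal/mol, both in electronic energy in the gas phase. Keeping the basis set of the geometry and changing the functional is the next comparison: set against B3LYP-D3(BJ)/def2-SVP, PBE0-D3(BJ)/def2-SVP//B3LYP-D3(BJ)/def2-SVP raises the barrier, counted from the separated molecules, by 1.2 kcal/mol, both in electronic energy in the gas phase. Then come the two levels that change both things. For one of them, set against B3LYP-D3(BJ)/def2-SVP, M06-2X/6-311+G(d,p)//B3LYP-D3(BJ)/def2-SVP raises the barrier, counted from the separated molecules, by 5.1 kcal/mol, both in electronic energy in the gas phase. For the other, set against B3LYP-D3(BJ)/def2-SVP, ωB97M-V/def2-TZVP//B3LYP-D3(BJ)/def2-SVP raises the barrier, counted from the separated molecules, by 5.9 kcal/mol, both in electronic energy in the gas phase.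

Now the barriers themselves, in the same order. The geometry's own level yields a barrier in electronic energy above the separated molecules at B3LYP-D3(BJ)/def2-SVP in the gas phase that comes to 4.2 kcal/mol. The second basis set has a barrier in electronic energy above the separated molecules at B3LYP-D3(BJ)/6-31G(d)//B3LYP-D3(BJ)/def2-SVP in the gas phase that comes to 3.0 kcal/mol. Next is a barrier in electronic energy above the separated molecules at PBE0-D3(BJ)/def2-SVP//B3LYP-D3(BJ)/def2-SVP in the gas phase that comes to 5.5 kcal/mol. The single point after that comes out with a barrier in electronic energy above the separated molecules at M06-2X/6-311+G(d,p)//B3LYP-D3(BJ)/def2-SVP in the gas phase that comes to 9.4 kcal/mol. The remaining level shows a barrier in electronic energy above the separated molecules at ωB97M-V/def2-TZVP//B3LYP-D3(BJ)/def2-SVP in the gas phase that comes to 10.1 kcal/mol.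

What is released once the product ring has closed? At the geometry's own level the calculation finds a reaction energy of -56.2 kcal/mol in electronic energy between the separate, relaxed molecules of the two sides at B3LYP-D3(BJ)/def2-SVP in the gas phase. With the other basis set there is a reaction energy of -61.0 kcal/mol in electronic energy between the separate, relaxed molecules of the two sides at B3LYP-D3(BJ)/6-31G(d)//B3LYP-D3(BJ)/def2-SVP in the gas phase. The third level has a reaction energy of -62.2 kcal/mol in electronic energy between the separate, relaxed molecules of the two sides at PBE0-D3(BJ)/def2-SVP//B3LYP-D3(BJ)/def2-SVP in the gas phase. The fourth has a reaction energy of -64.1 kcal/mol in electronic energy between the separate, relaxed molecules of the two sides at M06-2X/6-311+G(d,p)//B3LYP-D3(BJ)/def2-SVP in the gas phase. The fifth has a reaction energy of -63.4 kcal/mol in electronic energy between the separate, relaxed molecules of the two sides at ωB97M-V/def2-TZVP//B3LYP-D3(BJ)/def2-SVP in the gas phase.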